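A: Here is a step from my notes: `C[CH2:3][C@H:4](C=O)[N+:2](C)(C)[O-:1]>>C/[CH:3]=[CH:4]\C=O.C[N:2](C)[OH:1]` What can I read off its structures, and what margin do I keep for a further step of its class?

B: Begin with the groups on the reacting atoms of `C[CH2:3][C@H:4](C=O)[N+:2](C)(C)[O-:1]`. C4 bears one hydrogen, an aldehyde group and the nitrogen N2. N2 carries two methyl groups and the oxygen O1, with a formal positive charge on N2 and a formal negative charge on O1. Next to C4 stands C3, a methylene carbon that bears a methyl group and, as one of its two hydrogens, H3. The step drawn here, read from left to right, is a Cope elimination. H3 leaves C3 for O1: H3-C3 breaks and H3-O1 forms. C4-N2 breaks in the same step. C3-C4 rises to a double bond in `C/[CH:3]=[CH:4]\C=O`, where C3 bears the methyl group and C4 the aldehyde group. The second product, `C[N:2](C)[OH:1]`, is a hydroxylamine whose oxygen O1 now bears the former H3.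

In this class one molecule passes through the saddle point; its barriers here are measured from the reactant at its lowest located minimum, at B3LYP-D3(BJ)/def2-SVP, on that level's own geometries and harmonic frequencies, the gas ideal at 1 atm, 298.15 K. The Gibbs free energy of activation is the electronic barrier plus the changes in zero-point energy and thermal enthalpy, plus the entropy term, which is minus the temperature times the change in entropy. The electronic barrier of this step, 11.9 kcal/mol, becomes 8.1 kcal/mol in free energy: the correction amounts to -3.8 kcal/mol. A median correction of -4.5 kcal/mol comes from 86 counted steps of the class; the range -5.5 kcal/mol to -3.5 kcal/mol covers four of five; the step told here lies inside that range. The rule to carry over: electronic barrier less 4.5 kcal/mol gives the barrier in free energy, within 1.0 kcal/mol for at least four in five counted steps. Here: 7.4 kcal/mol with the median correction, 8.1 kcal/mol by the calculation: 0.7 kcal/mol apart, inside the margin. On the same geometries the more reliable ωB97M-V/def2-TZVP gives this step an electronic barrier of 25.6 kcal/mol.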